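`Cl[C:6]#[N+:9][O-:7].CC(=O)[C:2]1=[CH:3]C(=O)C=CC1=O`

Start with what does not change. In both reactions the same molecule, `[O-:7][N+:9]#[C:6]Cl`, adds across the double bond C2-C3 of a six-membered ring that carries two ring carbonyl groups. Two bonds form, C6-C2 and O7-C3, a ring of five atoms closes through C2, C3, O7, N9 and C6, C6-N9 drops from a triple to a double bond, and C2-C3 drops to a single bond.

One group differs, and it stands on C2. The acetyl member, `Cl[C:6]#[N+:9][O-:7].CC(=O)[C:2]1=[CH:3]C(=O)C=CC1=O>>CC(=O)[C@@:2]12C(=O)C=CC(=O)[C@@H:3]1[O:7][N:9]=[C:6]2Cl`, has an acetyl group there; the chloro member, `Cl[C:6]#[N+:9][O-:7].O=C1C=CC(=O)[CH:3]=[C:2]1Cl>>O=C1C=CC(=O)[C@H:3]2[O:7][N:9]=[C:6](Cl)[C@@:2]12Cl`, has a chlorine atom. C2 is itself a reacting atom: it receives the new bond C6-C2. The change therefore sits directly on an atom that gains a bond, and not somewhere out on the periphery of the ring.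

What has to be known? Does a change on C2 alter the barrier at all, and in which direction? Does it touch only the bond made at C2, or also the one made at the neighbouring atom C3? Where does each reaction end?

A barrier needs a yardstick: energies are given in electronic energy at ωB97M-V/def2-TZVP//B3LYP-D3(BJ)/def2-SVP in the gas phase, unless something else is named, and a barrier is counted from the separated molecules. For the barrier itself, from the chloro member to the acetyl member the barrier in electronic energy above the separated molecules at ωB97M-V/def2-TZVP//B3LYP-D3(BJ)/def2-SVP in the gas phase goes down by 4.3 kcal/mol, from 8.9 kcal/mol to 4.6 kcal/mol.

That figure says nothing yet about how the two saddle points are built, and a careful reader asks about them separately. They need a measure of their own: bond orders are Wiberg bond orders in the IAO basis, at B3LYP-D3(BJ)/def2-SVP.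

The group stands on C2. The bond to ask about is C6-C2, and then O7-C3. Does the acetyl group pull the bond at its own carbon out in front of the other one? The calculation finds that O7-C3 and C6-C2 are about equally far along at the transition state of the acetyl member.

And how do the two members compare, bond by bond? Side by side, the two members are about the same in the mean share of their change in bond order that the two forming bonds have made, the share of its change in bond order that C6-C2 has made, the share of its change in bond order that O7-C3 has made and the synchronicity, all at the transition state.

Does either saddle point stand close to the separated molecules, or close to the product? On that question, the transition state is early in both members.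

Now the end of the step. In each product C2 keeps its group and is bonded to C6, which keeps its chlorine, and the new five-membered ring shares the former double bond with the six-membered ring. As for the energy of the whole step, the reaction energy in electronic energy between the separate, relaxed molecules of the two sides at ωB97M-V/def2-TZVP//B3LYP-D3(BJ)/def2-SVP in the gas phase for the acetyl member, -50.3 kcal/mol, is lower than that for the chloro member, -46.3 kcal/mol.

One check remains: the same two saddle points, with energies taken from the method that produced their geometries. The barrier in electronic energy above the separated molecules at B3LYP-D3(BJ)/def2-SVP in the gas phase for the acetyl member, -0.3 kcal/mol, is lower than that for the chloro member, 4.1 kcal/mol.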